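Let us put the step on the board and read it before anything else. As drawn, it is `COc1ccc([C:5]#[N+:2][O-:9])cc1.FC(F)(F)[C:6]#[CH:8]>>COc1ccc(-[c:5]2[n:2][o:9][cH:8][c:6]2C(F)(F)F)cc1`. C5 carries the aryl ring with its methoxy group and is joined to N2, which carries O9. In the other molecule, C6 carries the trifluoromethyl group and C8 carries the hydrogen at the end of the alkyne. So C5-C6 and O9-C8 are the two bonds that must form, and the product has a five-membered ring of C5, N2, O9, C8 and C6. The step drawn here, read from left to right, is a 1,3-dipolar cycloaddition of a nitrile oxide to an alkyne.

The calculation optimises the saddle point, where the reacting atoms form a ring of five atoms, and the minima on both sides at B3LYP-D3(BJ)/def2-SVP. Every other level is a single point on those geometries. How high is this saddle point at that level? And how far does the number differ at the other names on our list?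

Unless something else is named, barriers are counted from the separated molecules and given in electronic energy, in the gas phase, at B3LYP-D3(BJ)/def2-SVP. We start with the geometry's own name, and the calculation gives a barrier of 6.3 kcal/mol at B3LYP-D3(BJ)/def2-SVP in the gas phase, in electronic energy, above the separated molecules. The next name on the board differs in its basis set, and on those geometries we arrive at a barrier of 4.9 kcal/mol at B3LYP-D3(BJ)/6-31G(d)//B3LYP-D3(BJ)/def2-SVP in the gas phase, in electronic energy, above the separated molecules. Two names remain, and each differs in both functional and basis set. The first of them yields a barrier of 13.8 kcal/mol at M06-2X/def2-TZVP//B3LYP-D3(BJ)/def2-SVP in the gas phase, in electronic energy, above the separated molecules. The second yields a barrier of 10.2 kcal/mol at ωB97M-V/def2-TZVP//B3LYP-D3(BJ)/def2-SVP in the gas phase, in electronic energy, above the separated molecules.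

And the other end of the step, with the five-membered ring closed? We begin again from the geometry's own name, where the calculation reaches a -85.7 kcal/mol reaction energy at B3LYP-D3(BJ)/def2-SVP in the gas phase, in electronic energy, between the separate, relaxed molecules of the two sides. On the same geometries, the other basis set brings a -89.3 kcal/mol reaction energy at B3LYP-D3(BJ)/6-31G(d)//B3LYP-D3(BJ)/def2-SVP in the gas phase, in electronic energy, between the separate, relaxed molecules of the two sides. Then comes a -83.7 kcal/mol reaction energy at M06-2X/def2-TZVP//B3LYP-D3(BJ)/def2-SVP in the gas phase, in electronic energy, between the separate, relaxed molecules of the two sides. The last name on our list gives a -88.4 kcal/mol reaction energy at ωB97M-V/def2-TZVP//B3LYP-D3(BJ)/def2-SVP in the gas phase, in electronic energy, between the separate, relaxed molecules of the two sides.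

Now we set each barrier beside the one from the geometry's own name, in the same order. For the other basis set, from B3LYP-D3(BJ)/def2-SVP to B3LYP-D3(BJ)/6-31G(d)//B3LYP-D3(BJ)/def2-SVP the barrier, counted from the separated molecules, falls by 1.4 kcal/mol; both barriers are in electronic energy in the gas phase. Next on the board, from B3LYP-D3(BJ)/def2-SVP to M06-2X/def2-TZVP//B3LYP-D3(BJ)/def2-SVP the barrier, counted from the separated molecules, rises by 7.5 kcal/mol; both barriers are in electronic energy in the gas phase. And for the remaining name, from B3LYP-D3(BJ)/def2-SVP to ωB97M-V/def2-TZVP//B3LYP-D3(BJ)/def2-SVP the barrier, counted from the separated molecules, rises by 3.9 kcal/mol; both barriers are in electronic energy in the gas phase.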